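Let us write the step on the board and read it slowly: `CS[C:6](=[S:3])[O:9][CH2:5][CH2:2]C(=O)N(C)C>>CS[C:6]([SH:3])=[O:9].CN(C)C(=O)[CH:2]=[CH2:5]`. At first sight the forecaster pictured one cyclic event: S3 would reach for H2 on C2 while C5-O9 would break, through a ring of six atoms. We should keep the drawing in front of us for a moment. C6 carries the methylthio group, S3 by a double bond, and O9. O9 is joined to C5, C5 is joined to C2, and C2 carries H2 and the dimethylamide group.

From there the forecaster reasoned that H2 would be quite acidic next to that carbonyl. It argued that S3 should pull this hydrogen away with ease. The forecaster expected the new double bond between C2 and C5 to be conjugated with the carbonyl. It reasoned that the transition state should inherit part of that gain on the product side. It concluded that these two effects should bring the barrier down. The forecaster pictured C5-O9 and H2-C2 both clearly stretched at the saddle point. It judged that the transition state would look neither like the reactant nor like the products and would be central.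

Now we turn to the calculation. The step drawn here, read from left to right, is a Chugaev elimination.

We begin with the hydrogen on C2, where the path starts from an H2-C2 distance of 1.10 Å at the reactant end of the path and arrives at an H2-C2 distance of 1.25 Å at the transition state. The forecast of 1.40 Å for H2-C2 is 0.15 Å longer than the calculated value.

Next on the board comes the carbon-oxygen bond, and the optimised structures have a C5-O9 distance of 1.44 Å at the reactant end of the path and a C5-O9 distance of 2.05 Å at the transition state. The forecast of 2.05 Å for C5-O9 is exactly the calculated value and counts as a hit.

That leaves the new bond to sulfur, where we read an H2-S3 distance of 1.79 Å, and then an H2-S3 distance of 1.38 Å at the product end of the path. The saddle point itself carries a single imaginary frequency of 544i cm-1. Looking at how that motion is shared out, H2-S3 makes up 48% of the stretching of the three forming and breaking bonds in the imaginary mode, H2-C2 makes up 37% of the stretching of the three forming and breaking bonds in the imaginary mode, and C5-O9 makes up 15% of the stretching of the three forming and breaking bonds in the imaginary mode. The same structure has an angle H2-C2-C5-O9 of 1° at the transition state.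

We now bring in bond orders, and by bond order is meant the Wiberg bond order in the IAO basis, by charge the IAO charge, at B3LYP-D3(BJ)/def2-SVP. For the three bonds on our list, the saddle point has an H2-S3 bond order of 0.34 at the transition state, an H2-C2 bond order of 0.56 and a C5-O9 bond order of 0.32. The remaining bonds of the ring stand at a C2-C5 bond order of 1.33, an O9-C6 bond order of 1.50 and a C6-S3 bond order of 1.29. Written as progress along the path, H2-S3 has made 38% of its change in bond order, H2-C2 has made 40% of its change in bond order, and C5-O9 has made 64% of its change in bond order. On average the three forming and breaking bonds stand at 47% of their change in bond order, and the calculation adds a synchronicity of 0.83 at the transition state. The blind forecast that the transition state would be central holds: the transition state is central.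

For the charges, we compare each atom with itself along the path. The oxygen in the ring goes with -0.30 e on O9 at the reactant end of the path and -0.42 e on O9 at the transition state. The sulfur goes with -0.20 e on S3 at the reactant end of the path and -0.17 e on S3 at the transition state.

Only now do we come to energies, and unless something else is named, an energy here is an enthalpy at B3LYP-D3(BJ)/def2-TZVP on geometries from B3LYP-D3(BJ)/def2-SVP in the gas phase, and a barrier is counted from the minimum at the reactant end of the path. Across the whole step, the calculation has a reaction energy of -0.3 kcal/mol in enthalpy between the minima at the two ends of the path at B3LYP-D3(BJ)/def2-TZVP//B3LYP-D3(BJ)/def2-SVP in the gas phase. What remains on the board is the height of the saddle point, and here we write down a 31.7 kcal/mol barrier in enthalpy above the minimum at the reactant end of the path at B3LYP-D3(BJ)/def2-TZVP//B3LYP-D3(BJ)/def2-SVP in the gas phase. The blind forecast of 30.0 kcal/mol for the barrier in enthalpy above the minimum at the reactant end of the path at B3LYP-D3(BJ)/def2-TZVP//B3LYP-D3(BJ)/def2-SVP in the gas phase lies 1.7 kcal/mol under the calculated value and counts as a hit. For steps of this kind the more reliable ωB97M-V/def2-TZVP puts the barrier about 8 kcal/mol higher than B3LYP-D3(BJ)/def2-TZVP does. On the same geometries ωB97M-V/def2-TZVP puts this step's reaction energy about 3 kcal/mol higher than B3LYP-D3(BJ)/def2-TZVP does, which would make it about +3 kcal/mol in enthalpy. In enthalpy the step is therefore uphill, not downhill.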